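`C/[N+:8]([CH2-:4])=[CH:6]\C#N.C[CH:2]=[CH2:9]>>C[N:8]1[CH2:4][CH2:9][C@H:2](C)[C@@H:6]1C#N`

`C/[N+:8]([CH2-:4])=[CH:6]\C#N.CC(=O)O[CH:2]=[CH2:9]>>CC(=O)O[C@@H:2]1[C@H:6](C#N)[N:8](C)[CH2:4][CH2:9]1`

The two reactions shown share their class: either one, taken from left to right as drawn, is a 1,3-dipolar cycloaddition of an azomethine ylide to an alkene.

The left-hand side starts from the same azomethine ylide in the methyl member and the acetoxy member: N8 carries a methyl group and a formal positive charge, C4 is a methylene end with a formal negative charge, and C6, double-bonded to N8, carries the cyano group. Its partner on that side is a terminal alkene, with C9 as the bare methylene end and C2 as the substituted carbon. The right-hand side of each reaction is one neutral molecule, a five-membered ring of four carbons and one nitrogen. Two bonds are new there, C6-C2 and C4-C9. C2-C9 drops to a single bond, and the double bond from the ring nitrogen to the cyano-bearing carbon is drawn single as well, so both formal charges are gone. The one group that changes stands on C2: a methyl group in the methyl member, and an acetoxy group, bound through its oxygen, in the acetoxy member. It sits directly on an atom whose bonds change: on the left-hand side on the alkene carbon C2, and on the right-hand side on that same carbon, now a ring atom bonded to C6 and C9.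

Gas phase and electronic energy are common to the four reaction energies; lower means more negative or less positive, and a lower member is named only where the two differ by more than 1.0 kcal/mol; structures are not part of the comparison: reactants and products are those optimised at B3LYP-D3(BJ)/def2-SVP for both levels; either member's reaction energy is a difference between the separate, relaxed molecules of the two sides: right-hand side less left-hand side.

For the reaction energy at B3LYP/def2-SVP the calculation returns -50.2 kcal/mol for the methyl member and -50.7 kcal/mol for the acetoxy member: too close to call, the difference being 0.5 kcal/mol.

The methyl member has a reaction energy of -56.8 kcal/mol at B3LYP-D3(BJ)/def2-SVP, the acetoxy member one of -58.5 kcal/mol; the acetoxy member's reaction energy is the lower of the two, by 1.7 kcal/mol.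

Subtracting the methyl member's reaction energy from the acetoxy member's gives the energy of a formal exchange: the acetoxy member's reaction forwards, the methyl member's backwards.

The methyl member's reaction energy shifts by -6.6 kcal/mol between B3LYP/def2-SVP and B3LYP-D3(BJ)/def2-SVP; the acetoxy member's shifts by -7.8 kcal/mol; the difference reads -0.5 kcal/mol at B3LYP/def2-SVP and -1.7 kcal/mol at B3LYP-D3(BJ)/def2-SVP and so changes by 1.2 kcal/mol.

From 487 reactions of this class 603 pairs were formed and counted: by size, reaction energies shift by 7.7 kcal/mol in the median and differences change by 0.8 kcal/mol; eight in ten differences change by no more than 1.4 kcal/mol; a lower member is named at B3LYP/def2-SVP in 487 pairs; at B3LYP-D3(BJ)/def2-SVP that member stays lower in 442, gives way in 2, and the call is too close in 43; the pairs counted for the class include this pair.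

In the case of one more pair from this class, take the difference at B3LYP-D3(BJ)/def2-SVP to be its value at B3LYP/def2-SVP: within 1.4 kcal/mol of that value eight times out of ten; the lower member stays the lower in 442 of 487 pairs that can be ranked; one reaction energy alone shifts by 7.7 kcal/mol in the median, at least double the 0.8 kcal/mol of a difference; the accuracy of either level is not what these counts test.

This pair's own difference changes by 1.2 kcal/mol between the two settings, within the rule's 1.4 kcal/mol; at B3LYP/def2-SVP no lower member can be named, while at B3LYP-D3(BJ)/def2-SVP the acetoxy member lies lower.

How often such an estimate holds was counted on some computed cases of the class; for further cases it may hold less often.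

On the same geometries the more reliable ωB97M-V/def2-TZVP gives reaction energies of -63.6 kcal/mol for the methyl member and -66.4 kcal/mol for the acetoxy member.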